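Take a look at the drawing, and begin with the groups that sit on or next to the reacting atoms: `Fc1c(F)c(F)c([C:7]#[N+:2][S-:6])c(F)c1F.CC(C)(C)[C:1]#[CH:9]>>CC(C)(C)[c:1]1[s:6][n:2][c:7](-c2c(F)c(F)c(F)c(F)c2F)[cH:9]1`. The step drawn here, read from left to right, is a 1,3-dipolar cycloaddition of a nitrile sulfide to an alkyne.

What do you see on the left-hand molecule? Carbon C7 carries a pentafluorophenyl group, a benzene ring with a fluorine on each of its five free positions. C7 is triply bonded to N2, and N2 carries S6 at the end of the chain. As drawn, N2 bears a formal positive charge and S6 a formal negative charge. And the partner? It is a terminal alkyne: C1 carries a tert-butyl group, a quaternary carbon with three methyl groups on it, and C9 carries one hydrogen. The reacting ends of the chain are C7 and S6, and the reacting ends of the alkyne are C9 and C1.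

Which atom meets which? The labels in the product tell you: C7-C9 forms, and S6-C1 forms. Those are the two new bonds, and no bond inside the pentafluorophenyl group or the tert-butyl group changes. What of the two triple bonds? In a Kekulé drawing of the product, C7-N2 is a double bond, and so is C9-C1.

What is new in the product, then? It is a five-membered ring of C1, S6, N2, C7 and C9, in which C1 bears sulfur and the tert-butyl group, C7 bears the pentafluorophenyl group, and C9 keeps its hydrogen.

Barriers from the separated molecules, in electronic energy, in the gas phase, on geometries optimised at B3LYP-D3(BJ)/def2-SVP. From M06-2X/def2-TZVP to ωB97M-V/def2-TZVP this step's barrier goes from 12.4 kcal/mol to 10.5 kcal/mol: by -1.9 kcal/mol. The 298 steps of its class computed alike show -1.8 kcal/mol in the median for that change, eight of ten between -2.5 kcal/mol and -1.2 kcal/mol: this step lies inside that span. For a next step of this class computed alike: add the class's median to the barrier at M06-2X/def2-TZVP and allow for 0.7 kcal/mol: so near the sum came to the barrier at ωB97M-V/def2-TZVP in eight of ten or more of these steps. Tried on this step: 10.6 kcal/mol expected, 10.5 kcal/mol found at ωB97M-V/def2-TZVP: off by 0.1 kcal/mol, inside the allowance.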